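At the reactant end of the path two hydrocarbons lie side by side with all their bonds as drawn: the allene `C=[C:3]=[CH2:7]` and the diene `C=C[CH:9]=[CH2:4]`. In the allene, C3 is the middle carbon, doubly bonded to the methylene carbon C7 on one side and to an unlabelled methylene carbon on the other. In the diene, C9 is an inner carbon that carries H9, and C4 is the terminal carbon beside it, which carries H4. The products are `C=C[C:9]#[CH:4]` and `C=[CH:3][CH3:7]`, so two hydrogen atoms pass from the diene to the allene. The bonds H9-C9 and H4-C4 break. The bonds C3-H9 and C7-H4 form. Between the two carbons that give up hydrogen, C9-C4 goes from a double bond to a triple bond as drawn; between the two that receive it, C7-C3 drops to a single bond. The six reacting atoms C3, H9, C9, C4, H4 and C7 close a ring of six at the transition state.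

Three things are open. Where on the path does the transition state lie? Do the two hydrogen atoms travel in one event or in two? How high is the barrier?

Two conventions are needed along the way: by bond order is meant the Wiberg bond order in the IAO basis, and the level is B3LYP-D3(BJ)/def2-SVP in the gas phase and the energies are given in electronic energy, unless something else is named; a barrier is counted from the complex of the two partners.

The place to start looking is on the reactant side of the summit, at the distance of each hydrogen atom from the carbon it leaves and from the carbon it approaches. There, 27% into the stretch of the path in which the bonds change, the electronic energy at B3LYP-D3(BJ)/def2-SVP in the gas phase stands at 35.0 kcal/mol above the complex of the two partners; C7-H4 is 1.81 Å long (bond order 0.08), C3-H9 is 1.68 Å long (0.12), H4-C4 is 1.10 Å long (0.87), H9-C9 is 1.12 Å long (0.80).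

The next thing to look at is the top of the profile, with the same four contacts around H9 and H4. As for its location, the transition state lies at 52% of the stretch of the path in which the bonds change. At that place, 52% into the stretch of the path in which the bonds change, the electronic energy at B3LYP-D3(BJ)/def2-SVP in the gas phase stands at 52.5 kcal/mol above the complex of the two partners; C7-H4 is 1.48 Å long (bond order 0.38), C3-H9 is 1.26 Å long (0.57), H4-C4 is 1.28 Å long (0.57), H9-C9 is 1.48 Å long (0.34).

How do the two transfers stand relative to one another at this geometry? For the pair of bonds around H9, at the transition state, H9-C9 and C3-H9 are about equally far along. For the pair around H4, at the transition state, H4-C4 and C7-H4 are about equally far along. Between the two new bonds to hydrogen, at the transition state, C7-H4 is less advanced than C3-H9.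

Does this difference split the path into separate events? In the calculation, along the path the bonds change in one stage, and judged by how far the bond changes have come, the transition state is central.

The remaining question is the height of the summit. The optimised path has a 52.5 kcal/mol barrier in electronic energy above the complex of the two partners at B3LYP-D3(BJ)/def2-SVP in the gas phase. A single-point energy on the same geometries yields a 60.8 kcal/mol barrier in electronic energy above the complex of the two partners at ωB97M-V/def2-TZVP//B3LYP-D3(BJ)/def2-SVP in the gas phase.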